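`C[n:9]1[n:5][n:3][c:6](-c2ccc(C3OCCO3)cc2)[n:8]1`

A methyl group sits on N9, and an aryl ring sits on C6. That ring carries a dioxolane ring at its para position. N3, N5 and N8 bear no group. The reactant's central ring is five-membered, with four nitrogens and one carbon. Drawn with its labels, the step is `C[n:9]1[n:5][n:3][c:6](-c2ccc(C3OCCO3)cc2)[n:8]1>>C[N-:9][N+:8]#[C:6]c1ccc(C2OCCO2)cc1.[N:5]#[N:3]`. As drawn, from left to right, this step is a loss of dinitrogen from a 2,5-disubstituted tetrazole to a nitrile imine. Two ring bonds break, C6-N3 and N9-N5. N5 and N3 leave as dinitrogen, drawn with a triple bond. C6, N8 and N9 stay joined in an open chain, with C6-N8 drawn as a triple bond, a formal positive charge on N8 and a formal negative charge on N9.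

The forecaster reasoned that the stability of dinitrogen would compete with the loss of the ring's stabilisation. The forecaster thought that the aryl group could spread charge a little. It judged that the methyl group should give only gentle help to the nitrogen taking up negative charge. The forecaster concluded that this balance would set the barrier. It reasoned that the fragments should lie above the ring in electronic energy. It concluded that the transition state should be late, closer to the separated fragments than to the ring. The forecaster expected one stage through a single transition state, with no intermediate. The forecaster expected C6-N3 to stretch first. It reasoned that C6 could begin building triple-bond character with N8 while N3 could start to pair with N5. N9-N5 should lag because charge would have to be pushed onto N9.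

For the path itself, barriers are counted from the minimum at the reactant end of the path; unless something else is named they are given in electronic energy, in the gas phase, at B3LYP-D3(BJ)/def2-SVP. The bond orders are of Wiberg's kind, in the IAO basis. The bonds to follow are C6-N3 and N9-N5. At 26% of the stretch of the path in which the bonds change the electronic energy at B3LYP-D3(BJ)/def2-SVP in the gas phase is 30.1 kcal/mol above the minimum at the reactant end of the path, with C6-N3 at 1.42 Å (bond order 1.11), N9-N5 at 1.84 Å (0.73).

Where does the transition state lie? The transition state comes at 56% of the stretch of the path in which the bonds change. In the calculation the climb to it comes to a barrier of 44.0 kcal/mol in electronic energy above the minimum at the reactant end of the path at B3LYP-D3(BJ)/def2-SVP in the gas phase. Right beside it stands a barrier of 51.8 kcal/mol in electronic energy above the minimum at the reactant end of the path at ωB97M-V/def2-TZVP//B3LYP-D3(BJ)/def2-SVP in the gas phase. On the height of this climb, the blind forecast of 43.0 kcal/mol for the barrier in electronic energy above the minimum at the reactant end of the path at B3LYP-D3(BJ)/def2-SVP in the gas phase was 1.0 kcal/mol too low, which counts as a hit. The position of the saddle point comes next: the blind forecast that the transition state would be late holds: judged by how far the bond changes have come, the transition state is late. The forecast that the path would run in one stage holds: along the path the bonds change in one stage. For the pair C6-N3 and N9-N5, the forecast that C6-N3 would change before N9-N5 along the path has the numbers leaning against it: they put N9-N5 ahead, though not by enough on every measure for a firm call.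

Further along the path, the atoms to look at are again C6 and N3, and N9 and N5. At 98% of the stretch of the path in which the bonds change the electronic energy at B3LYP-D3(BJ)/def2-SVP in the gas phase is 32.2 kcal/mol above the minimum at the reactant end of the path, with C6-N3 at 2.41 Å (bond order 0.08), N9-N5 at 2.55 Å (0.08). At 98% of that stretch the path is not yet at its end: the energy there lies 7.0 kcal/mol above the minimum at the product end of the path. The calculation gives a reaction energy of 25.2 kcal/mol in electronic energy between the minima at the two ends of the path at B3LYP-D3(BJ)/def2-SVP in the gas phase.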